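Look at the two molecules as drawn before you think about any energy. The diene `Cl[C:7]([CH:1]=[CH2:5])=[CH2:8]` is a chain of four carbons, C5, C1, C7 and C8, and the chlorine sits on the inner carbon C7. Its ends, C5 and C8, are both methylene groups. The partner `O=C1CC[CH:3]=[C:6]1Br` is a five-membered ring with a carbonyl group; C6 bears the bromine and is the neighbour of the carbonyl carbon, while C3 carries a hydrogen and is joined to a ring methylene.

What has to happen to reach `O=C1CC[C@@H:3]2[CH2:5][CH:1]=[C:7](Cl)[CH2:8][C@:6]12Br`? Two new bonds: C5-C3 forms and C8-C6 forms. C5-C1 drops to a single bond, C7-C8 drops to a single bond, C3-C6 drops to a single bond, and C1-C7 rises to a double bond. The chlorine ends up on that new double bond, and the bromine on a carbon shared by both rings of the product. At the saddle point the reacting atoms form a ring of six atoms, and the approach is endo.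

Now the matter of today. The saddle point and the minima on both sides were optimised at B3LYP-D3(BJ)/def2-SVP; every other level is a single point on those structures. How far does the barrier differ when you go to another level? What does the dispersion term do to it? What does another basis set do?

You need a convention before any energy: barriers are counted from the separated molecules; unless something else is named they are given in electronic energy, in the gas phase, at B3LYP-D3(BJ)/def2-SVP.

Start with the dispersion term, keeping the basis set. Here at B3LYP-D3(BJ)/def2-SVP, in electronic energy, the D3(BJ) dispersion term lowers the barrier, counted from the separated molecules, by 12.5 kcal/mol.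

Next, keep the dispersion term and exchange the basis set. What do you find? For this saddle point, in electronic energy in the gas phase, the change from B3LYP-D3(BJ)/def2-SVP to B3LYP-D3(BJ)/6-31G(d)//B3LYP-D3(BJ)/def2-SVP moves the barrier, counted from the separated molecules, by 0.3 kcal/mol, which counts as about the same.

And the remaining basis set? The computed result is that in electronic energy in the gas phase, the change from B3LYP-D3(BJ)/def2-SVP to B3LYP-D3(BJ)/def2-TZVP//B3LYP-D3(BJ)/def2-SVP raises the barrier, counted from the separated molecules, by 4.7 kcal/mol.

With the shifts in hand you can take the barriers themselves, in the same order of levels. For this one step, the barrier in electronic energy above the separated molecules in the gas phase, always with the saddle point and the minima on both sides as optimised at B3LYP-D3(BJ)/def2-SVP, comes to 12.1 kcal/mol at B3LYP-D3(BJ)/def2-SVP, 24.6 kcal/mol at B3LYP/def2-SVP, 12.4 kcal/mol at B3LYP-D3(BJ)/6-31G(d) and 16.8 kcal/mol at B3LYP-D3(BJ)/def2-TZVP.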